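A: The forecaster could see the two structures, the bonds that change, the level, the medium and what was asked. It could see no number of the calculation, and neither energies nor distances were available to it.

B: Then start where it started. What is the drawing?

A: The step as drawn is `C[C:2](=[O:1])[C@@H:9](c1cccnc1)[SiH3:6]>>C/[C:2]([O:1][SiH3:6])=[CH:9]/c1cccnc1`.

B: Name it.

A: As drawn, from left to right, this step is a 1,3-shift of a silyl group from carbon to oxygen.

B: Read the structures for me.

A: In the reactant, C9 carries the silyl group, a pyridyl ring and a hydrogen, and it is joined to the carbonyl carbon C2. C2 also carries the methyl group. In the product, the silyl group is bonded to O1. On the drawing, Si6-O1 forms and Si6-C9 breaks. C2-O1 drops to a single bond, and C9-C2 rises to a double bond.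

B: What did the forecaster make of the energy of that trade?

A: The forecaster reasoned that silicon-oxygen bonds are much stronger than silicon-carbon bonds. It concluded that the step should be clearly exothermic.

B: And what should stand in the way?

A: The forecaster pictured a ring through Si6, C9, C2 and O1 at the transition state. It expected that ring to keep the barrier well above what the thermodynamics alone would suggest. A silyl group with only hydrogens should reach that geometry at no extra cost. As the silicon-carbon bond lengthens, C9 should acquire carbanion-like character. The forecaster argued that the pyridyl ring should delocalize that charge and lower the barrier. It concluded with a single figure for the barrier.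

B: What about the two bonds at silicon?

A: The silicon-carbon bond was expected to be stretched beyond its normal length. The forming silicon-oxygen bond should already be fairly short, since oxygen binds silicon eagerly. The forecaster reasoned that the ring should force the two distances to be similar.

B: And the position of the transition state on the path?

A: The forecaster judged that strong exothermicity and substantial bond reorganization should make it central rather than early, though exothermicity was a mistaken reason, since by itself it points to an early transition state.

B: Now the calculation. Is there a true saddle point?

A: The calculation locates one, with a single imaginary frequency of 443i cm-1.

B: Take the bond that breaks.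

A: The optimised structures offer Si6-C9 measuring 1.92 Å at the reactant end of the path, then Si6-C9 measuring 2.30 Å at the transition state. The forecast of 2.25 Å for Si6-C9 was 0.05 Å too short, which counts as a hit.

B: And the bond that forms?

A: Here the structures offer Si6-O1 measuring 1.69 Å at the product end of the path, and Si6-O1 measuring 1.94 Å at the transition state. The forecast of 1.98 Å for Si6-O1 was 0.04 Å too long, which counts as a hit. At the transition state, though, the two distances at silicon are less similar than the forecaster expected.

B: What does the imaginary mode move?

A: Of the stretching of the two forming and breaking bonds in the imaginary mode, Si6-C9 makes up 69%.

B: How high is the climb, and where does the path end?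

A: Energies are given in enthalpy at ωB97M-V/def2-TZVP//B3LYP-D3(BJ)/def2-SVP in the gas phase, unless something else is named, and a barrier is counted from the minimum at the reactant end of the path. The computed step comes with a reaction energy in enthalpy between the minima at the two ends of the path at ωB97M-V/def2-TZVP//B3LYP-D3(BJ)/def2-SVP in the gas phase that comes to -9.8 kcal/mol. The barrier in enthalpy above the minimum at the reactant end of the path in the gas phase, always with the saddle point and the minima on both sides as optimised at B3LYP-D3(BJ)/def2-SVP, comes to 30.4 kcal/mol at B3LYP-D3(BJ)/def2-SVP, 29.1 kcal/mol at B3LYP/6-31G(d), 31.1 kcal/mol at M06-2X/6-311+G(d,p), 27.5 kcal/mol at M06-2X/def2-TZVP and 27.4 kcal/mol at ωB97M-V/def2-TZVP. The blind forecast of 28.0 kcal/mol for the barrier in enthalpy above the minimum at the reactant end of the path at ωB97M-V/def2-TZVP//B3LYP-D3(BJ)/def2-SVP in the gas phase was 0.6 kcal/mol too high, which counts as a hit.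

B: How far have the bonds come at the saddle point?

A: By bond order is meant the Wiberg bond order in the IAO basis, by charge the IAO charge, at B3LYP-D3(BJ)/def2-SVP. The two bonds at silicon appear as Si6-O1 with a bond order of 0.43 at the transition state and Si6-C9 with a bond order of 0.37. The two bonds of the carbon chain and the oxygen appear as C9-C2 with a bond order of 1.28 and C2-O1 with a bond order of 1.41.

B: As progress?

A: Si6-O1 stands at 53% of its change in bond order, and Si6-C9 stands at 58% of its change in bond order. The two forming and breaking bonds have made 56% of their change in bond order on average, with a synchronicity of 0.96 at the transition state. Si6-C9 and Si6-O1 are about equally far along at the transition state, and along the path the bonds change in one stage. The blind forecast that the transition state would be central holds: the saddle point is central.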